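`C[CH:8]=[CH2:3].N[CH:4](O)[OH:7]`

Question: what does a methyl group in place of a hydrogen on C8 of the alkene do to the transfer of two hydrogen atoms from `NC(O)O`?

Begin with what both reactions share. The partner that gives up the hydrogens is `N[CH:4](O)[OH:7]` in each case. H4 sits on C4 and H7 sits on O7, which is itself bonded to C4. The alkene offers C8 and C3. Two bonds break, H4-C4 and H7-O7. Two bonds form, C8-H4 and C3-H7. The C4-O7 bond rises to a double bond, and the C8-C3 bond drops to a single bond. The six reacting atoms form a ring at the transition state. The products are `NC(=O)O` and an alkane.

Now the one change. In the methyl member the alkene is `C[CH:8]=[CH2:3]`, and the whole reaction is `C[CH:8]=[CH2:3].N[CH:4](O)[OH:7]>>N[C:4](O)=[O:7].C[CH2:8][CH3:3]`. In the hydrogen member the alkene is `[CH2:3]=[CH2:8]`. The varied group stands directly on C8, an atom that gains a bond, and next to C3. How high is each barrier? Which bonds of the ring respond to the group, and what happens to the charge on C8?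

On the energies, barriers are counted from the complex of the two partners; unless something else is named they are given in electronic energy, in the gas phase, at ωB97M-V/def2-TZVP//B3LYP-D3(BJ)/def2-SVP. The calculation gives this result: from the hydrogen member to the methyl member the barrier in electronic energy above the complex of the two partners at ωB97M-V/def2-TZVP//B3LYP-D3(BJ)/def2-SVP in the gas phase goes down by 1.1 kcal/mol, from 39.4 kcal/mol to 38.3 kcal/mol.

Next come the two transition states, and here by bond order is meant the Wiberg bond order in the IAO basis, by charge the IAO charge, at B3LYP-D3(BJ)/def2-SVP. The group stands on C8. The bonds to ask about at that carbon are C8-H4 and its counterpart H4-C4. According to the calculation, the two members are about the same in the share of its change in bond order that C8-H4 has made, the share of its change in bond order that H4-C4 has made, the charge on H4, the charge on C4, the charge on O7, the charge on H7 and the charge on C3, all at the transition state. As for C8 itself, the charge on C8 at the transition state of the hydrogen member, -0.24 e, is more negative than that at the transition state of the methyl member, -0.07 e.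

The other side of the ring carries H7 from O7 to C3. For the new bond, the calculation finds that the share of its change in bond order that C3-H7 has made at the transition state of the hydrogen member, 37%, is smaller than that at the transition state of the methyl member, 44%. For the bond that is given up, the share of its change in bond order that H7-O7 has made at the transition state of the hydrogen member, 38%, is smaller than that at the transition state of the methyl member, 46%. How do these two stand within each member? H7-O7 and C3-H7 are about equally far along at the transition state of the methyl member, and H7-O7 and C3-H7 are about equally far along at the transition state of the hydrogen member. On the position along the path, the transition state is central in both members.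

Where does the step end? The calculation finds that the reaction energy in electronic energy between the minima at the two ends of the path at ωB97M-V/def2-TZVP//B3LYP-D3(BJ)/def2-SVP in the gas phase for the hydrogen member, -40.8 kcal/mol, is lower than that for the methyl member, -39.3 kcal/mol.

The geometry's own level remains. For propene the calculation gives a barrier of 30.6 kcal/mol in electronic energy above the complex of the two partners at B3LYP-D3(BJ)/def2-SVP in the gas phase for the methyl member. For ethene it gives a barrier of 31.1 kcal/mol in electronic energy above the complex of the two partners at B3LYP-D3(BJ)/def2-SVP in the gas phase for the hydrogen member.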